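`C/[N+:8]([O-:9])=[CH:3]/c1ccccc1F.c1cc([C:5]#[CH:1])co1`

We start with the ring of five reacting atoms at the saddle point, C3, N8, O9, C1 and C5, and we write the reaction beside it: `C/[N+:8]([O-:9])=[CH:3]/c1ccccc1F.c1cc([C:5]#[CH:1])co1>>C[N:8]1[O:9][CH:1]=[C:5](c2ccoc2)[C@@H:3]1c1ccccc1F`. As drawn, from left to right, this step is a 1,3-dipolar cycloaddition of a nitrone to an alkyne.

Let us read the drawing. N8 carries a methyl group and O9, and C3 carries a phenyl ring with fluorine on the carbon next to the point of attachment. C5 carries the furan ring, and C1 is the terminal carbon of the alkyne. Two bonds form, C3-C5 and O9-C1. C3-N8 drops to a single bond. C5-C1 is drawn triple among the reactants and double in the product.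

We locate the saddle point and the minima on both sides at B3LYP-D3(BJ)/def2-SVP, and every other level on our board is a single point on those structures. That leaves us with open questions. How high is the barrier at the geometry's own level? What does each other level give for the barrier and for the reaction energy?

We fix our convention now: unless something else is named, an energy here is an electronic energy at B3LYP-D3(BJ)/def2-SVP in the gas phase and a barrier is counted from the separated molecules. For the geometry's own level, the calculation finds a barrier that comes to 11.7 kcal/mol above the separated molecules, in electronic energy at B3LYP-D3(BJ)/def2-SVP in the gas phase. Beside it we write a reaction energy of -45.2 kcal/mol between the separate, relaxed molecules of the two sides, in electronic energy at B3LYP-D3(BJ)/def2-SVP in the gas phase.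

Now we keep these structures and take one functional after another, one basis set after another. With ωB97X-D/def2-SVP, we arrive at a barrier that comes to 13.8 kcal/mol above the separated molecules, in electronic energy at ωB97X-D/def2-SVP//B3LYP-D3(BJ)/def2-SVP in the gas phase. The same level has a reaction energy of -51.4 kcal/mol between the separate, relaxed molecules of the two sides, in electronic energy at ωB97X-D/def2-SVP//B3LYP-D3(BJ)/def2-SVP in the gas phase. In electronic energy in the gas phase, the change from B3LYP-D3(BJ)/def2-SVP to ωB97X-D/def2-SVP//B3LYP-D3(BJ)/def2-SVP raises the barrier, counted from the separated molecules, by 2.1 kcal/mol.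

We change the basis set and write down a barrier that comes to 19.3 kcal/mol above the separated molecules, in electronic energy at ωB97X-D/def2-TZVP//B3LYP-D3(BJ)/def2-SVP in the gas phase. Next to that goes a reaction energy of -44.5 kcal/mol between the separate, relaxed molecules of the two sides, in electronic energy at ωB97X-D/def2-TZVP//B3LYP-D3(BJ)/def2-SVP in the gas phase. In electronic energy in the gas phase, the change from B3LYP-D3(BJ)/def2-SVP to ωB97X-D/def2-TZVP//B3LYP-D3(BJ)/def2-SVP raises the barrier, counted from the separated molecules, by 7.6 kcal/mol.

What about the third basis set on the board? Here we have a barrier that comes to 17.4 kcal/mol above the separated molecules, in electronic energy at ωB97X-D/6-311+G(d,p)//B3LYP-D3(BJ)/def2-SVP in the gas phase. This level also carries a reaction energy of -45.4 kcal/mol between the separate, relaxed molecules of the two sides, in electronic energy at ωB97X-D/6-311+G(d,p)//B3LYP-D3(BJ)/def2-SVP in the gas phase. In electronic energy in the gas phase, the change from B3LYP-D3(BJ)/def2-SVP to ωB97X-D/6-311+G(d,p)//B3LYP-D3(BJ)/def2-SVP raises the barrier, counted from the separated molecules, by 5.7 kcal/mol.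

One functional remains. For it, the computed entry is a barrier that comes to 18.3 kcal/mol above the separated molecules, in electronic energy at M06-2X/def2-TZVP//B3LYP-D3(BJ)/def2-SVP in the gas phase. We complete the line with a reaction energy of -43.6 kcal/mol between the separate, relaxed molecules of the two sides, in electronic energy at M06-2X/def2-TZVP//B3LYP-D3(BJ)/def2-SVP in the gas phase. In electronic energy in the gas phase, the change from B3LYP-D3(BJ)/def2-SVP to M06-2X/def2-TZVP//B3LYP-D3(BJ)/def2-SVP raises the barrier, counted from the separated molecules, by 6.6 kcal/mol.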